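`CC[C@@:4]1(c2ccco2)[CH2:6][C:9](=O)[O:7]1>>CC[C:4](c1ccco1)=[CH2:6].O=[C:9]=[O:7]`

`CC[C@@:4]1(C2CC2)[CH2:6][C:9](=O)[O:7]1>>CC[C:4](C1CC1)=[CH2:6].O=[C:9]=[O:7]`

As drawn, from left to right, either reaction is a loss of carbon dioxide from a beta-lactone ([2+2] cycloreversion to an alkene).

The 2-furyl member and the cyclopropyl member start from the same four-membered ring, made up of C4, C6, C9 and O7. In both, C4 carries an ethyl group and is bonded to O7 and C6; C6 is a methylene carbon; C9 is the carbonyl carbon, bonded to C6 and O7; and O7 is the ring oxygen. Each reaction breaks the same two ring bonds, C6-C9 and C4-O7, and the ring falls into two fragments. C6-C4 rises to a double bond, and O7-C9 rises to a double bond. The products are an alkene, whose double bond joins C4 and C6, and carbon dioxide, built from C9, O7 and the carbonyl oxygen. The one group that is changed stands directly on C4, an atom that loses a bond in the reaction. In the 2-furyl member this group is a furan ring, attached through the carbon next to the furan oxygen. In the cyclopropyl member it is a three-membered carbon ring, attached through one of its carbons. In each case the group remains on C4 and appears on the alkene.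

The numbers compared are electronic energies in the gas phase; a gap is called only where it is larger than 1.0 kcal/mol; both members' barriers are counted from the reactant at its lowest located minimum; the energies at both levels rest on the geometries optimised at B3LYP-D3(BJ)/def2-SVP.

For the 2-furyl member the barrier at B3LYP-D3(BJ)/def2-SVP is 25.3 kcal/mol, for the cyclopropyl member it is 31.4 kcal/mol: the 2-furyl member has the lower one, by 6.1 kcal/mol.

At B3LYP-D3(BJ)/def2-TZVP, the 2-furyl member has a barrier of 21.4 kcal/mol and the cyclopropyl member one of 26.7 kcal/mol: the 2-furyl member has the lower one, by 5.3 kcal/mol.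

Set against B3LYP-D3(BJ)/def2-SVP, B3LYP-D3(BJ)/def2-TZVP moves the 2-furyl member's barrier by -3.9 kcal/mol and the cyclopropyl member's by -4.7 kcal/mol; the gap between the two, counted as the cyclopropyl member's barrier less the 2-furyl member's, changes from +6.1 kcal/mol to +5.3 kcal/mol, by 0.8 kcal/mol.

For the 196 pairs counted in this class, which 106 reactions make up, a gap moves by 0.5 kcal/mol in the median where a barrier moves by 3.4 kcal/mol (sizes alone), and by 1.0 kcal/mol or less in eight pairs of ten; counted over the 151 pairs whose gap is called at B3LYP-D3(BJ)/def2-SVP: the same order at B3LYP-D3(BJ)/def2-TZVP in 140, the other order in none, too close to call in 11; the count holds this pair too.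

Should a further pair of this class come up, carry the gap over from B3LYP-D3(BJ)/def2-SVP to B3LYP-D3(BJ)/def2-TZVP unchanged and allow 1.0 kcal/mol, which covers eight cases of ten; a single barrier is another matter: its median move, 3.4 kcal/mol, is at least twice the gap's, 0.5 kcal/mol; these numbers are on the change of level alone, not on how true either level is.

Here the gap moves by 0.8 kcal/mol and so lies within the 1.0 kcal/mol that eight of ten keep; the pair's order holds: the 2-furyl member has the lower barrier at B3LYP-D3(BJ)/def2-SVP and at B3LYP-D3(BJ)/def2-TZVP.

How often such an estimate holds was counted on some computed cases of the class; for further cases it may hold less often.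

With the geometries unchanged, a better level, ωB97M-V/def2-TZVP, gives barriers of 33.3 kcal/mol for the 2-furyl member and 35.6 kcal/mol for the cyclopropyl member.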